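Two groups flank the three-atom chain of `COC(=O)[C:6]#[N+:4][N-:2]C`: a methyl ester group on the carbon C6 and a methyl group on the nitrogen N2, while the central nitrogen N4 bears no group at all. As drawn, C6 is triply bonded to N4, N4 carries a formal positive charge and N2 a formal negative one. The partner `CO[C:7]#[CH:9]` is a terminal alkyne: a methoxy group sits on C7, and C9 bears a single hydrogen. The product as drawn is `COC(=O)[c:6]1[n:4][n:2](C)[cH:9][c:7]1OC`.

Reading across the two sides, each end of the chain has to bind one end of the alkyne. C6 bonds to C7, so the carbon with the ester group comes to stand beside the carbon with the methoxy group. N2 bonds to C9, so the nitrogen with the methyl group comes to stand beside the carbon with the hydrogen. Going round the product, the ring runs C6, N4, N2, C9, C7 and back to C6: five atoms, three of them carbons and two of them adjacent nitrogens. Each group stays on its atom: the ester group on C6, the methyl group on N2, the methoxy group on C7 and the hydrogen on C9. The formal charges of the chain are gone in the product, and every atom of both reactants is found there. The drawings leave one thing open: the height of the barrier of this step.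

No structure was relaxed in a solvent: each number there rests on single points at the gas-phase geometries and is set against the gas phase; energies are electronic, at B3LYP-D3(BJ)/def2-SVP, the barrier counted from the complex of the two partners; 0.5 kcal/mol or less counts as about the same. For this step the calculation gives a barrier of 12.1 kcal/mol in the gas phase. In acetonitrile the conductor-like model raises the barrier by 0.4 kcal/mol and SMD raises it by 0.5 kcal/mol: both count as about the same as in the gas phase. In toluene the conductor-like model raises the barrier by 0.2 kcal/mol and SMD raises it by 0.4 kcal/mol: both count as about the same as in the gas phase. In the conductor-like model the barrier comes out about the same in acetonitrile and in toluene: 0.2 kcal/mol apart. By charge is meant the IAO charge. The labelled atoms are C6, N4 and N2 of the chain and C7 and C9 of the alkyne as drawn; C6-C7 and N2-C9 form at them, and C6-N4 and C7-C9, triple bonds in the reactants, become bonds of the product ring. The labelled atoms bear 0.20 e less charge, whatever its sign, at the transition state than at the reactant end of the path. Take 100 steps computed alike whose labelled atoms bear over 0.10 e less charge, signs aside, at the transition state: acetonitrile in the conductor-like model lowers the barrier in 31 of them, leaves it about the same in 38 and raises it in 31; this step is among the 38 with about the same barrier; in SMD acetonitrile leaves this step's barrier about the same.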